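Question: which bonds change, and between which atoms, in the step `[CH3:4][OH:5].COC[C:7](CC(C)C)=[O:2]>>[CH2:4]=[O:5].COC[C@H:7](CC(C)C)[OH:2]`?

The step drawn here, read from left to right, is an uncatalysed transfer of two hydrogens from an alcohol to a carbonyl group.

The alcohol `[CH3:4][OH:5]` is methanol: C4 bears three hydrogens, among them H4, and the hydroxyl oxygen O5, which bears H5. The partner `COC[C:7](=[O:2])CC(C)C` is a ketone. Its carbonyl carbon C7 is double-bonded to O2 and carries a methoxymethyl group on one side and an isobutyl group on the other; neither C7 nor O2 bears a hydrogen.

Between the two carbons, the H4-C4 bond breaks and the H4-C7 bond forms. Between the two oxygens, the O5-H5 bond breaks and the H5-O2 bond forms. The C4-O5 bond rises to a double bond, and the C7-O2 bond drops to a single bond.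

Methanol becomes formaldehyde, `[CH2:4]=[O:5]`. The ketone becomes the secondary alcohol `COC[C@@H:7]([OH:2])CC(C)C`: C7 now bears the former H4 and a hydroxyl group beside its two carbon chains, and it is drawn as a stereocentre of one configuration.

The two barriers are taken from the separated molecules; one level serves throughout, B3LYP-D3(BJ)/def2-SVP in the gas phase, for geometries and harmonic frequencies too; in this class two molecules meet at the saddle point. Vibrations keep half a quantum each even at absolute zero: the zero-point energy; its change on the way to the saddle point goes into the barrier. For this step the calculation gives 22.3 kcal/mol in electronic energy and 20.3 kcal/mol with zero-point energy: its correction is -2.0 kcal/mol. 131 of this class's steps give a median correction of -2.4 kcal/mol; their middle four fifths span -2.9 kcal/mol to -2.0 kcal/mol; the step told here lies at the upper end of that range. With 2.4 kcal/mol taken off, the electronic barrier met the barrier with zero-point energy within 0.5 kcal/mol in at least four of five counted steps; the same serves for a further step of the class. For this step the median correction gives 19.9 kcal/mol, the computed barrier 20.3 kcal/mol: a gap of 0.4 kcal/mol, inside the margin.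

How often such an estimate holds was counted on some computed cases of the class; for further cases it may hold less often.

This step's electronic barrier is better taken from ωB97M-V/def2-TZVP, which on the same geometries gives 31.3 kcal/mol.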